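Look at the groups on the reacting atoms, and keep the drawing in front of you: `O=C[C:5]#[N+:9][S-:1].C[C:4](C)=[CH:2]CC#N>>C[C:4]1(C)[S:1][N:9]=[C:5](C=O)[C@@H:2]1CC#N`. The step drawn here, read from left to right, is a 1,3-dipolar cycloaddition of a nitrile sulfide to an alkene. What do you find on the left? The nitrile sulfide `O=C[C:5]#[N+:9][S-:1]` offers three reacting atoms in a row: C5, N9 and S1. C5 carries a formyl group and is triple-bonded to N9, which bears the formal plus charge, and S1 at the end of the row bears the formal minus charge. The alkene `C[C:4](C)=[CH:2]CC#N` has its double bond between C4 and C2. C4 carries two methyl groups; C2 carries one hydrogen and a cyanomethyl group. And on the right? The product `C[C:4]1(C)[S:1][N:9]=[C:5](C=O)[C@@H:2]1CC#N` is one neutral molecule with a five-membered ring made of C4, S1, N9, C5 and C2. Which bonds are new? There are two: C5-C2 forms, joining the carbon with the formyl group to the carbon with the cyanomethyl group, and S1-C4 forms, joining sulfur to the carbon with the two methyl groups. Which bonds are gone? Nothing breaks outright as drawn: C5-N9 drops to a double bond, and C2-C4 drops to a single bond. C2 is a stereocentre in the product, drawn with one configuration.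

The two levels differ in how the energy is computed, not in the structures: the geometries are those of B3LYP-D3(BJ)/def2-SVP; each reaction energy is taken between the separate, relaxed molecules of the two sides; the comparison is of electronic energies in the gas phase. The reaction energy of this step is -51.1 kcal/mol at B3LYP-D3(BJ)/def2-SVP, -58.8 kcal/mol at ωB97M-V/def2-TZVP; that is a shift of -7.7 kcal/mol. For this class (792 counted steps), the same change of level shifts the reaction energy by -7.6 kcal/mol in the median, by -9.4 kcal/mol to -6.3 kcal/mol in eight of ten; this step is among those counted and lies inside that span. As to a further step of the class, the reaction energy at ωB97M-V/def2-TZVP is estimated as the one at B3LYP-D3(BJ)/def2-SVP less 7.6 kcal/mol, give or take 1.8 kcal/mol (how far that span reaches from its median); such a margin covers the move from one level to the other and says nothing of the error left at the second. Worked on this step, -51.1 kcal/mol less 7.6 kcal/mol makes -58.7 kcal/mol, where ωB97M-V/def2-TZVP gives -58.8 kcal/mol; the difference, 0.1 kcal/mol, is inside the margin.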